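`CCC(CC)[S@@H+:5][SiH2-:3]>>CCC(CC)[S:5][SiH3:3]`

`CC(C)C(C(C)C)[S@H+:5][SiH2-:3]>>CC(C)C(C(C)C)[S:5][SiH3:3]`

The two reactions shown share their class: either one, taken from left to right as drawn, is a shift of a hydrogen from sulfur to silicon in the Lewis adduct of a silylene with a single thiol molecule, the second half of the insertion into the S-H bond, computed in the gas phase.

Both members involve the same three reacting atoms: sulfur S5, silicon Si3 and hydrogen H5. The ethyl member is the reaction drawn first, the isopropyl member the one drawn second. On the left-hand side of each stands the adduct: S5 carries H5 and a formal positive charge, and it is bonded to Si3, which carries two hydrogens of its own and a formal negative charge. On the right-hand side stands an uncharged sulfide, in which Si3 bears three hydrogens. The right-hand side has the new bond Si3-H5, and S5-H5 is gone. The one change between the members lies on the carbon attached to S5: it bears two ethyl groups in the ethyl member and two isopropyl groups in the isopropyl member. On both sides of each reaction, these groups sit one carbon away from S5.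

Neither kind of energy has structures of its own: structures and harmonic frequencies are those of B3LYP-D3(BJ)/def2-SVP; either member's reaction energy is a difference between the reactant and the product, each at its lowest located minimum: right-hand side less left-hand side; what is compared throughout is the reaction energy at B3LYP-D3(BJ)/def2-SVP in the gas phase; a difference of 1.0 kcal/mol or less is too close to call; above that, the lower reaction energy is the more negative or less positive one; the zero-point-corrected energy of a molecule is its electronic energy together with what its harmonic vibrations hold at absolute zero.

For the reaction energy in electronic energy the calculation returns -42.8 kcal/mol for the ethyl member and -43.9 kcal/mol for the isopropyl member; the difference comes to 1.1 kcal/mol, and the lower value belongs to the isopropyl member.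

The reaction energies in the zero-point-corrected energy are -42.0 kcal/mol (the ethyl member) and -43.2 kcal/mol (the isopropyl member); the two differ by 1.2 kcal/mol, with the isopropyl member the lower.

The isopropyl member's reaction energy less the ethyl member's equals the energy of an exchange on paper, in which the isopropyl member's reaction runs forwards and the ethyl member's backwards.

The ethyl member's reaction energy shifts by +0.8 kcal/mol between electronic energy and the zero-point-corrected energy; the isopropyl member's shifts by +0.7 kcal/mol: the difference goes from -1.1 kcal/mol to -1.2 kcal/mol, a change of 0.1 kcal/mol.

For this class the count runs over 123 pairs, which draw on 117 reactions: signs aside, the median is 0.8 kcal/mol for a reaction energy's shift and 0.1 kcal/mol for a difference's change, and 0.2 kcal/mol bounds the change in eight pairs out of ten; of 60 pairs with a lower member in electronic energy, that member is still the lower in the zero-point-corrected energy in 54, the other one in none, and the call is too close in 6; the pairs counted for the class include this pair.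

For one more pair from the class, take the difference in the zero-point-corrected energy to be its value in electronic energy: within 0.2 kcal/mol of that value eight times out of ten; in 54 of the 60 ranked pairs the lower member stays the same; for a single reaction energy the median shift is 0.8 kcal/mol: at least twice a difference's 0.1 kcal/mol; the counts compare one setting with the other and give no verdict on the harmonic treatment.

Held against that rule, this pair's difference changes by 0.1 kcal/mol, within the rule's 0.2 kcal/mol; the isopropyl member stays the lower member, in electronic energy and in the zero-point-corrected energy.

How often such an estimate holds was counted on some computed cases of the class; for further cases it may hold less often.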